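An ethoxy group on a guanidine nitrogen is what the drawing puts at the reacting atoms: `[H]/N=C(/N)[NH:8][O:5][CH2:4]C>>[H]/N=C(/N)[N@H+:8]([O-:5])[CH2:4]C`. In this step, as in every member of its class, a carbon-nitrogen bond forms and a carbon-oxygen bond breaks; the members are steps that start from one molecule, all from two public data sets and recomputed here. Membership goes by the changing bonds and by which of them share an atom, not by what else the molecule bears; the largest member has 10 non-hydrogen atoms.

The reactant is a guanidine with that ethoxy group on one of its three nitrogens. This nitrogen is N8, and it carries one hydrogen, the guanidine carbon and O5. The guanidine carbon next to N8 has a double bond to an imine nitrogen with one hydrogen on it, and a single bond to an amino group. O5 has two neighbours, N8 and C4, with a single bond to each. C4 is the methylene end of the ethyl group and bears two hydrogens and a methyl group. The three reacting atoms make a chain, N8, O5, C4, with O5 in the middle, and the two atoms that become bonded to each other are both attached to O5 in the reactant. In the step, C4-O5 breaks and C4-N8 forms. In the product N8 bears the ethyl group as a new substituent and has a formal positive charge, while O5, with N8 as its one neighbour, has a formal negative charge.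

The two barriers told here count from the minimum at the reactant end of the path; in this class one molecule passes through the saddle point; all at B3LYP-D3(BJ)/def2-SVP in the gas phase, the geometries and harmonic frequencies too. To the electronic barrier is added the change in zero-point energy, the energy that a molecule's vibrations keep even at absolute zero. The electronic barrier of this step, 75.3 kcal/mol, becomes 73.1 kcal/mol with zero-point energy: the correction amounts to -2.2 kcal/mol. 111 steps counted for the class: a median correction of -1.9 kcal/mol, four in five between -2.2 kcal/mol and -1.4 kcal/mol; this step's correction lies at the lower end of that range. A margin of 0.5 kcal/mol around the electronic barrier less 1.9 kcal/mol took in at least four in five of these steps: keep it for a further step. Here: 73.4 kcal/mol with the median correction, 73.1 kcal/mol by the calculation: 0.3 kcal/mol apart, inside the margin.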